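In `C[C:4]1=[CH:9][C@@H:1](C2OCCO2)[O:6]1>>C[C:4](/[CH:9]=[CH:1]\C1OCCO1)=[O:6]`, the bond to be broken is O6-C1, and no pair of atoms that is unbonded on the left is joined on the right. The step drawn here, read from left to right, is a four-electron ring opening of a 2H-oxete. The reactant, `C[C:4]1=[CH:9][C@@H:1](C2OCCO2)[O:6]1`, holds a four-membered ring of O6, C1, C9 and C4, with a double bond between C4 and C9. C4 bears a methyl group, C9 one hydrogen, and C1, a stereocentre, one hydrogen and a dioxolanyl group, whose carbon next to C1 stands between two oxygens. O6 is joined to C1 and C4 alone. The product, `C[C:4](/[CH:9]=[CH:1]\C1OCCO1)=[O:6]`, is an open chain: a methyl ketone with a carbon-carbon double bond next to its carbonyl group. O6-C4 rises to a double bond, the carbonyl group of the ketone. C4-C9 drops to a single bond, and C9-C1 rises to a double bond. That double bond is drawn cis, with the acetyl group on C9 and the dioxolanyl group on C1 on the same side. No structure was relaxed in a solvent model: each such model acts on the gas-phase geometries as they are; a barrier is counted from the reactant at its lowest located minimum; the level is B3LYP-D3(BJ)/def2-SVP throughout, and the kind of energy is electronic. This step has a barrier of 27.1 kcal/mol in a conductor-like polarizable continuum model of acetonitrile and one of 27.4 kcal/mol in the SMD (solvation model based on density) continuum model of acetonitrile: the change of model shifts the barrier by +0.3 kcal/mol. With 318 steps of this class counted, eight of ten shifts lie from +0.1 kcal/mol to +0.5 kcal/mol, around a median of +0.3 kcal/mol; this step, itself counted, lies within that span. When a further step of the class is taken up, its barrier in the conductor-like model of acetonitrile plus 0.3 kcal/mol stands for the one in the SMD model of acetonitrile; the margin on that is 0.2 kcal/mol, the farthest that the span runs from its median; the margin is on the shift alone, not on how true either model is; at 0.2 kcal/mol the margin is over half of the median's 0.3 kcal/mol: the rule says which way the barrier shifts rather than how far. Put to this step, the rule gives 27.1 kcal/mol plus 0.3 kcal/mol, or 27.4 kcal/mol: to the tenth the barrier computed in the SMD model of acetonitrile; with nothing added the gap would be 0.3 kcal/mol.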